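The bonds to be made and broken carry the atom labels of the reaction as drawn: `CC[S+:9]([CH2:4][CH3:1])[CH-:8]c1cccc(C#N)c1>>[CH2:1]=[CH2:4].CC[S:9][CH2:8]c1cccc(C#N)c1`. The step drawn here, read from left to right, is an alpha',beta elimination of a free sulfonium ylide over five centres, the ylide carbon taking the beta hydrogen, giving an alkene and a sulfide. On the left stands a single molecule, the sulfonium ylide. Its sulfur, S9, bears the formal positive charge and three carbon substituents: an unlabelled ethyl group, a second ethyl group bound through its methylene carbon C4, and the ylide carbon C8. C8 bears the formal negative charge, one hydrogen and a benzene ring, and that ring has a cyano group meta to C8. H1 is one of the three hydrogens on the methyl carbon C1, which is bonded to C4. On the right stand two neutral molecules. One is ethene, built from C1 and C4, with two hydrogens on each carbon. The other is the sulfide, in which S9 is bonded to the unlabelled ethyl group and to C8, now a methylene carbon between S9 and the ring. H1 passes from C1 to C8: H1-C8 is the new bond and H1-C1 is lost. C4-S9 breaks, which parts the two product molecules, and C1-C4 rises to a double bond. A reaction energy is the difference between the separate, relaxed molecules of the two sides; the energies are electronic, in the gas phase; the two levels differ in how the energy is computed, not in the structures: the geometries are those of B3LYP-D3(BJ)/def2-SVP. For this step the calculation gives a reaction energy of -21.8 kcal/mol at B3LYP/def2-SVP and of -17.6 kcal/mol at B3LYP-D3(BJ)/def2-SVP: the reaction energy shifts by +4.2 kcal/mol. Within the class, over 62 counted steps, shifts run from +5.4 kcal/mol to +10.6 kcal/mol in eight cases of ten, with a median of +7.5 kcal/mol; this step, not one of those counted, lies under that span. With a further step of this class in hand, add 7.5 kcal/mol to the value at B3LYP/def2-SVP, and the result estimates that step's reaction energy at B3LYP-D3(BJ)/def2-SVP, with a margin of 3.1 kcal/mol, that span's farthest reach from its median; the margin is on the shift between the two levels alone, not on how accurate either level is. For this step the rule yields -21.8 kcal/mol plus 7.5 kcal/mol, that is -14.3 kcal/mol; at B3LYP-D3(BJ)/def2-SVP the calculation gives -17.6 kcal/mol; the difference, 3.3 kcal/mol, is outside the margin; without the median shift the two values lie 4.2 kcal/mol apart.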